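Bonds to account for in `O=[C:1]([CH:2]=[N+:3]=[N-:5])[CH2:6]CF>>[N:5]#[N:3].O=[C:1]=[CH:2][CH2:6]CF`: C6-C2 forms, C6-C1 breaks, C2-N3 breaks. As drawn, from left to right, this step is a Wolff rearrangement.

Now the atoms one at a time, for later me. The single reactant, `[N-:5]=[N+:3]=[CH:2][C:1](=O)[CH2:6]CF`, is an open-chain diazo ketone. C1 is the carbonyl carbon: it holds the oxygen by a double bond and has two carbon neighbours, C2 and C6. C2 is the diazo carbon. It carries one hydrogen, sits on C1, and is double-bonded to N3 as drawn. N3 carries the formal plus charge and N5 the formal minus charge, and the molecule as a whole is neutral. C6 is a methylene carbon with two hydrogens, and its remaining bond goes to a second methylene carbon, which carries the fluorine. That fluorine is on no reacting atom; it stands one carbon along from C6. There is no ring anywhere in the drawn molecules.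

Two products come out: `[N:5]#[N:3]`, built from N3 and N5 alone, and the ketene `O=C=CCCF`, which keeps every carbon, the oxygen and the fluorine.

The account, atom by atom. The methylene carbon C6, with its fluorinated tail still attached, moves from C1 onto the neighbouring C2. C2 trades a nitrogen neighbour for a carbon neighbour: it starts with C1, N3 and its hydrogen, and ends with C1, C6 and the same hydrogen. C1 starts with three neighbours and ends with two, the oxygen and C2, and C1-C2 rises to a double bond. The carbon-oxygen double bond stays as drawn. N3 is left with N5 as its one neighbour, N3-N5 rises to a triple bond, and both formal charges are gone from the drawn products. Bookkeeping: one bond forms, two break, two change order. The hydrogens on C2 and C6, the bond from C6 to the next carbon and the carbon-fluorine bond are drawn the same on both sides.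

A bond's progress is the share made of its change in Wiberg bond order from end to end of the path; the energies, electronic, in the gas phase, at B3LYP-D3(BJ)/def2-SVP, count from the minimum at the reactant end of the path. The step has a barrier of 44.0 kcal/mol and a reaction energy of -23.9 kcal/mol. The saddle point has C6-C2 at 2.21 Å (bond order 0.18), C6-C1 at 1.60 Å (bond order 0.79) and C2-N3 at 2.22 Å (bond order 0.20). On the mean the three forming and breaking bonds have come 41% of their way at the saddle point; the 90 steps of its class computed alike show a median of 40%, eight of ten between 39% and 41%: this step lies at the upper edge of that span. Up to a reaction energy of -23.2 kcal/mol, their median, these steps make up the more downhill half, with saddle points at a median of 40%; the other half at 40%: in this class the two halves do not part clearly; this step is of the more downhill half. Three classes computed alike, in the order of their median reaction energies, each with that median and with the median of how far the bonds have come at its saddle points: a 1,3-dipolar cycloaddition of a nitrile ylide to an alkene, 166 steps: -61.9 kcal/mol, 23%; this step's class, 90 steps: -23.2 kcal/mol, 40%; a loss of carbon monoxide from a pyrrole-2,3-dione to an imidoylketene, 49 steps: +39.7 kcal/mol, 75%. With the geometries unchanged, a better level, ωB97M-V/def2-TZVP, gives this step a barrier of 33.6 kcal/mol and a reaction energy of -34.1 kcal/mol. At ωB97M-V/def2-TZVP the median reaction energy for this step's class would be about -33 kcal/mol in place of -23.2 kcal/mol. At ωB97M-V/def2-TZVP the median reaction energy for the 1,3-dipolar cycloaddition of a nitrile ylide to an alkene would be about -70 kcal/mol in place of -61.9 kcal/mol. At ωB97M-V/def2-TZVP the median reaction energy for the loss of carbon monoxide from a pyrrole-2,3-dione to an imidoylketene would be about +31 kcal/mol in place of +39.7 kcal/mol.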